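Which bonds have to be made and broken in `C[N+:6](C)([O-:5])[CH2:8][CH2:4]CC#N>>C[N:6](C)[OH:5].N#CC[CH:4]=[CH2:8]`?

The step drawn here, read from left to right, is a Cope elimination. H4 passes from C4 to O5: H4-C4 breaks and H4-O5 forms, and C8-N6 breaks in the same step. The reactant is an amine oxide: N6 carries a formal positive charge, two methyl groups and the chain through C8, and it is bonded to O5, which carries a formal negative charge. C8 is a methylene carbon joined to N6 and C4. C4 is also a methylene carbon, holding H4 and a further methylene group that bears the cyano group. One product is the neutral hydroxylamine `C[N:6](C)[OH:5]`, in which O5 bears the former H4. The other is `[CH2:8]=[CH:4]CC#N`, where C4-C8 rises to a double bond, with C8 as the terminal carbon of the chain.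

A solvent model enters by single points alone, on the geometries optimised in the gas phase; barriers are told in electronic energy, at B3LYP-D3(BJ)/def2-SVP; every barrier is taken from the reactant at its lowest located minimum. For this step a barrier of 17.8 kcal/mol in the gas phase stands beside one of 24.4 kcal/mol in a conductor-like polarizable continuum model of acetonitrile, and the shift is +6.6 kcal/mol. Taking the 73 counted steps of the class together, the shifts centre on a median of +4.5 kcal/mol, with eight of ten inside +2.5 kcal/mol to +5.5 kcal/mol; this step belongs to those counted and lies above that span. Where a further step of this class comes in, add 4.5 kcal/mol to the value in the gas phase, and the result estimates that step's barrier in the conductor-like model of acetonitrile; the margin on that is 2.0 kcal/mol, the farthest that the span runs from its median; no error of a continuum model is in that margin, only the spread of the shift. Taking this step as the case, 17.8 kcal/mol plus 4.5 kcal/mol is 22.3 kcal/mol; computed in the conductor-like model of acetonitrile, the barrier is 24.4 kcal/mol; the two lie 2.1 kcal/mol apart, outside the margin; had nothing been added, 6.6 kcal/mol would lie between the two. This step's gas-phase barrier is better taken from ωB97M-V/def2-TZVP, which on the same geometries gives 25.6 kcal/mol.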